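`Fc1ccc(C[S@H+:4][SiH2-:3])cc1>>Fc1ccc(C[S:4][SiH3:3])cc1`

`C1CC1C[S@@H+:4][SiH2-:3]>>C1CC1C[S:4][SiH3:3]`

One class holds both reactions shown: taken from left to right as drawn, either one is a shift of a hydrogen from sulfur to silicon in the Lewis adduct of a silylene with a single thiol molecule, the second half of the insertion into the S-H bond, computed in the gas phase.

Same core in the 4-fluorophenyl member and the cyclopropyl member: the named atoms are S4, Si3 and H4 in each. Left-hand side, both members: S4 carries the formal plus charge and has three neighbours, namely H4, Si3 and a methylene carbon. Si3 carries the formal minus charge and has three neighbours as well, S4 and two hydrogens. Right-hand side, both members: a neutral molecule, with the formal charges gone. S4 has two neighbours, the methylene carbon and Si3, and Si3 has four, S4, the former H4 and two hydrogens. New on the right: the Si3-H4 bond, which forms. Gone from the left: the S4-H4 bond, which breaks. The one changed group is bonded to the methylene carbon. In the 4-fluorophenyl member it is a six-membered carbon ring with fluorine on the ring atom opposite the point of attachment. In the cyclopropyl member it is a three-membered carbon ring. On both sides of both reactions the methylene carbon stands between the group and S4, so the group's attachment atom lies two bonds from S4 and three from Si3.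

Which member has the lower, that is the more negative, reaction energy is said only for differences above 1.0 kcal/mol; the four numbers rest on the structures optimised at B3LYP-D3(BJ)/def2-SVP, on which the harmonic frequencies are computed at the same level; the level B3LYP-D3(BJ)/def2-SVP and the gas phase are common to the four reaction energies; both reaction energies are defined alike: the difference between the reactant and the product, each at its lowest located minimum, with the left-hand side subtracted; each free energy is that of ideal gases at 1 atm and 298.15 K.

In electronic energy the 4-fluorophenyl member shows a reaction energy of -43.7 kcal/mol, the cyclopropyl member one of -42.8 kcal/mol: too close to call, the difference being 0.9 kcal/mol.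

In free energy, -42.6 kcal/mol is computed as the reaction energy of the 4-fluorophenyl member, -41.4 kcal/mol as that of the cyclopropyl member, so that the 4-fluorophenyl member lies 1.2 kcal/mol lower.

The difference, the cyclopropyl member's reaction energy less the 4-fluorophenyl member's, is what a formal exchange would cost or give: the cyclopropyl member's reaction forwards together with the 4-fluorophenyl member's backwards.

From electronic energy to free energy, +1.1 kcal/mol is the shift of the 4-fluorophenyl member's reaction energy and +1.4 kcal/mol that of the cyclopropyl member's; with its sign, the difference is +0.9 kcal/mol before and +1.2 kcal/mol after the change, 0.3 kcal/mol apart.

For this class the count runs over 123 pairs, which draw on 117 reactions: by size, reaction energies shift by 1.2 kcal/mol in the median and differences change by 0.6 kcal/mol; eight in ten differences change by no more than 1.3 kcal/mol; ranking is possible in electronic energy for 60 pairs: in free energy the ranking comes out the same in 30, opposite in none, too close to call in 30; this pair was itself counted for the class.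

In the case of one more pair from this class, the difference in electronic energy serves as the estimate in free energy, to within 1.3 kcal/mol eight times out of ten; the lower member stays the lower in 30 of 60 pairs that can be ranked; a difference changes by 0.6 kcal/mol in the median, a reaction energy on its own shifts by 1.2 kcal/mol: at least twice as much; what is measured is the change of the kind of energy, not the error of the harmonic treatment.

The rule, applied to this pair, misses by 0.3 kcal/mol, within the 1.3 kcal/mol allowed; the call is too close in electronic energy; in free energy the lower reaction energy belongs to the 4-fluorophenyl member.

How often such an estimate holds was counted on some computed cases of the class; for further cases it may hold less often.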